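Look at the groups around the reacting atoms in this reaction: `[H]/N=[C:9](/C)[C:2](=C)[C:8](N)=[O:3]>>[H]/N=[C:9](/C)[O:3][C:8](N)=[C:2]=C`. The steps classed with this one are steps that start from one molecule, taken from two public data sets and computed anew; they share one pattern of bonds with it: a carbon-oxygen bond forms, a carbon-carbon bond breaks, a carbon-carbon single bond becomes a double bond and a carbon-oxygen double bond becomes a single bond. For the class it counts which bonds change and which of them share an atom, nothing else in the molecule; no member has more than 10 non-hydrogen atoms.

What do you see in the reactant? C2 stands at the centre, a carbon with three neighbours: C9, C8 and a methylene end, to which it is joined by a double bond. What sits on C9? A methyl group and an imine nitrogen that carries one hydrogen. And on C8? This is the carbon of a primary amide: it bears an amino group and the doubly bonded O3. Follow the chain O3, C8, C2, C9 and you have four atoms in a row, with no bond between the two ends.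

Which bonds change? C9-O3 forms and joins those two ends. C2-C9 breaks. C8-C2 rises to a double bond, and C8-O3 drops to a single bond. At the saddle point the reacting atoms C9, O3, C8 and C2 form a ring of four atoms.

What is new in the product? O3 now bridges C8 and C9 through two single bonds. C9 bears O3 in place of C2. C2 has two neighbours, each joined by a double bond: C8 and the methylene end.

In this class one molecule passes through the saddle point; its barriers here are measured from the minimum at the reactant end of the path, at B3LYP-D3(BJ)/def2-SVP, on that level's own geometries and harmonic frequencies, the gas ideal at 1 atm, 298.15 K. The Gibbs free energy of activation is the electronic barrier plus the changes in zero-point energy and thermal enthalpy, plus the entropy term, which is minus the temperature times the change in entropy. In free energy the barrier of this step reads 70.7 kcal/mol, in electronic energy 72.9 kcal/mol: they differ by the correction, -2.2 kcal/mol. 244 of this class's steps give a median correction of -1.8 kcal/mol; their middle four fifths span -3.2 kcal/mol to -0.4 kcal/mol; the step told here lies inside that range. The rule to carry over: electronic barrier less 1.8 kcal/mol gives the barrier in free energy, within 1.4 kcal/mol for at least four in five counted steps. On this step the rule predicts 71.1 kcal/mol, the calculation finds 70.7 kcal/mol, 0.4 kcal/mol away, inside the margin.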